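`[Au+:1]<-1(<-[P:2](C)(C)C)<-[C:3](#[C:5]1C)c1c([NH2:4])cc(c(C)c1)C(NC(C)(c1c2c(cccc2)ccc1)C)=O`

A: Next to Au1 sit P2 and the alkyne C3-C5, held side-on: `[Au+:1]<-1(<-[P:2](C)(C)C)<-[C:3](#[C:5]1C)c1c([NH2:4])cc(c(C)c1)C(NC(C)(c1c2c(cccc2)ccc1)C)=O>>[Au:1]([C:3]1=[C:5](C)[NH2+:4]c2c1cc(c(C(=O)NC(C)(c1c3ccccc3ccc1)C)c2)C)<-[P:2](C)(C)C`.

B: At the start Au1 bears trimethylphosphine. Behind the structures and energies stands a neural network potential named OrbMol v2.

A: C3 bears a benzene ring and C5 bears a methyl group. On that benzene ring, the carbon beside the one bonded to C3 carries N4 as an amino group. Further round the ring sit a methyl group and an amide, whose nitrogen bears a dimethyl carbon with a naphthyl group.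

B: What happens here is the closure of a five-membered ring by a neighbouring heteroatom on a gold-bound alkyne. As the drawing has it, C5-N4 forms while Au1-C5 breaks. After the step, Au1 holds C3 and P2, and N4 is an ammonium nitrogen in a ring fused to the benzene ring. The whole bears a single positive charge in all, with no counterion.

A: The drawing leaves the timing open. How far apart are C5 and N4 at the saddle point?

B: C5-N4 passes from 2.35 Å in the transition structure to 1.52 Å after the step.

A: How much of its hold on C5 has the metal given up by then?

B: Au1-C5 is 2.72 Å at the saddle point, against 2.27 Å before the step and 3.06 Å after the step.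

A: And its hold on C3?

B: Au1-C3 moves from 2.33 Å before the step to 2.11 Å at the saddle and to 2.07 Å after the step.

A: What happens to the alkyne itself?

B: C3-C5 passes from 1.23 Å through 1.25 Å at the saddle to 1.33 Å. Before the step the angle Au1-C3-C5 is 72°, at the saddle point 105°, after the step 127°.

A: Does the line through the metal stay straight?

B: The angle P2-Au1-C3 runs from 176° at the saddle to 180° after the step.

A: And the energies?

B: OrbMol v2 aims to copy ωB97M-V/def2-TZVPD, and a small network trained at that level on like steps corrected its electronic energies. The electronic energies hold no zero-point energy. Gas-phase electronic energy is meant, measured from the starting minimum. The step climbs an activation barrier of 13.0 kcal/mol. One initial conformer stands behind the barrier.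

A: Where does it end?

B: The second minimum sits 8.9 kcal/mol below the first. Leaving it takes a barrier of 21.9 kcal/mol for the way back.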